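`[CH:2]#[N+:5][CH2-:1].O=C1OC[CH:6]=[CH:3]1`

What does one ethyl group on C2 change in the step that joins `C#[N+][CH2-]` to `O=C1C=CCO1`? The hydrogen member runs as `[CH:2]#[N+:5][CH2-:1].O=C1OC[CH:6]=[CH:3]1>>O=C1OC[C@H:6]2[CH:2]=[N:5][CH2:1][C@@H:3]12`. Read from the labels, C2 of the open-chain molecule bonds to C6 of the ring partner, and C1 bonds to C3, with N5 standing between C2 and C1. Two bonds form, C2-C6 and C1-C3, and a new ring closes through C2, N5, C1, C3 and C6, fused to the original ring at C3 and C6. C6-C3 drops to a single bond, and C2-N5 drops from a triple to a double bond.

The ethyl member starts from `[CH2-:1][N+:5]#[C:2]CC`, meets the same ring partner and ends in `CC[C:2]1=[N:5][CH2:1][C@H:3]2C(=O)OC[C@@H:6]12`. The hydrogen on C2 has given way to an ethyl group, and nothing else in the starting structures differs. The group stands directly on an atom that gains a bond in this step, the bond to C6. The other new bond, C1-C3, lies at the far end of the chain, with N5 between its carbon C1 and the substituted C2.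

Several questions arise from that placement. How far does the group move the barrier, and in which direction? Does C2-C6, the new bond on the substituted carbon, stand at the saddle point where it stood in the hydrogen member? Does C1-C3, at the unsubstituted end, stay where it was? Where does the step end?

The level is ωB97M-V/def2-TZVP//B3LYP-D3(BJ)/def2-SVP in the gas phase, the energies are given in electronic energy and a barrier is counted from the separated molecules, unless something else is named. For this pair, going from the hydrogen member to the ethyl member lowers the barrier in electronic energy above the separated molecules at ωB97M-V/def2-TZVP//B3LYP-D3(BJ)/def2-SVP in the gas phase by 2.1 kcal/mol, from 2.7 kcal/mol to 0.6 kcal/mol.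

The saddle points come next. The bond orders are of Wiberg's kind, in the IAO basis, at B3LYP-D3(BJ)/def2-SVP. Along the path of the two additions, the transition state is early in both members. C2-C6 is the bond to inspect, as the one on the carbon that carries the group, and then C1-C3 and the evenness of the two. Bond by bond, the two members are about the same in the mean share of their change in bond order that the two forming bonds have made, the share of its change in bond order that C2-C6 has made, the share of its change in bond order that C1-C3 has made and the synchronicity, all at the transition state.

Both products carry the new ring. In the calculation, the reaction energy in electronic energy between the separate, relaxed molecules of the two sides at ωB97M-V/def2-TZVP//B3LYP-D3(BJ)/def2-SVP in the gas phase for the hydrogen member, -74.0 kcal/mol, is higher than that for the ethyl member, -76.2 kcal/mol.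

One last pair of barriers remains for the reader to set beside the first. Computed for the same two members, the barrier in electronic energy above the separated molecules at B3LYP-D3(BJ)/def2-SVP in the gas phase for the hydrogen member, -0.1 kcal/mol, is higher than that for the ethyl member, -2.6 kcal/mol.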